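What does this step do to its two molecules, and how far apart do its two reaction energies lie?

Take the groups at the reacting atoms straight from the drawing: `Br[C:2]([CH:5]=[CH2:1])=[CH2:6].CC1(C)CC(C)(C)[C:8]1=[S:4]>>CC1(C)CC(C)(C)[C:8]12[CH2:6][C:2](Br)=[CH:5][CH2:1][S:4]2`. The step drawn here, read from left to right, is a hetero-Diels-Alder reaction of a diene with a thiocarbonyl compound.

The diene on the left is an open chain of four carbons, with double bonds at C6-C2 and C5-C1 and a single bond at C2-C5. A bromine atom stands on C2, an inner carbon of the chain, right beside the reacting end C6. Both reacting ends, C6 and C1, are methylene ends, and C5, beside C1, carries one hydrogen. The other molecule on the left is a thioketone built on a four-membered carbon ring. C8 is a ring atom and carries the double bond to S4. The two ring carbons beside C8 each carry two methyl groups.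

The right-hand side is one molecule. Two bonds form: C6-C8 and C1-S4, each joining an end of the diene to an end of the thiocarbonyl group. C8-S4 drops to a single bond. C6-C2 and C5-C1 each drop to a single bond, and C2-C5 rises to a double bond. The product holds a six-membered ring with one sulfur atom in it, and this ring shares one carbon with the four-membered ring.

Geometries, harmonic frequencies and energies are all computed at B3LYP-D3(BJ)/def2-SVP in the gas phase; for both reaction energies the reactant side's energy is taken off the product side's: a difference between the separate, relaxed molecules of the two sides; the class is one in which two molecules become one; free energies are for ideal gases at 298.15 K, each species at 1 atm; the entropy term of a correction is minus that temperature times the change of entropy, so a loss of entropy gives it a plus sign. This step's reaction energy: -34.5 kcal/mol in electronic energy, -14.8 kcal/mol in free energy; the correction is +19.7 kcal/mol. By itself the entropy term is +16.3 kcal/mol: of two molecules' translation and rotation only one molecule's is left in the product; zero-point energy and thermal enthalpy make up the other +3.4 kcal/mol of the correction. For the 30,148 computed steps of whatever class in which two molecules become one, the largest with 28 non-hydrogen atoms, +18.1 kcal/mol is the median correction, and from +16.0 kcal/mol to +19.8 kcal/mol lie four in five; so the rule by the count of molecules reads, for a step of no known class: its electronic reaction energy plus 18.1 kcal/mol, with 2.1 kcal/mol as the margin. That count is mostly of cycloadditions, though, and a whole class of any kind can lie outside its margin, often at about 15 kcal/mol. Among 160 counted steps of this class the median correction is +17.9 kcal/mol; +16.9 kcal/mol to +18.9 kcal/mol holds four in five; this step's own correction lies over that range. On a further step of the class the estimate of the reaction energy in free energy is its electronic reaction energy plus 17.9 kcal/mol, with a margin of 1.0 kcal/mol, that range's farthest reach from its median, which covers at least four in five of the counted steps; both margins are on the correction between the two kinds of energy, neither on the level's own error. For this step the count of molecules alone leads to -16.4 kcal/mol, the calculation to -14.8 kcal/mol: a gap of 1.6 kcal/mol, inside the count's margin of 2.1 kcal/mol. By the class's rule the estimate is -34.5 kcal/mol plus 17.9 kcal/mol, or -16.6 kcal/mol: a gap of 1.8 kcal/mol to the computed -14.8 kcal/mol, outside that rule's margin of 1.0 kcal/mol; on this step the rule by the count of molecules is the closer of the two.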